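`CC[N:7]=[N+:8]=[N-:4].c1cc(C[C:6]#[CH:3])co1`

We start with the ring of five atoms in which the bonds change: N7, N8 and N4 on one side, C6 and C3 on the other. Here is the step as we draw it on the board: `CC[N:7]=[N+:8]=[N-:4].c1cc(C[C:6]#[CH:3])co1>>CC[n:7]1[n:8][n:4][c:6](Cc2ccoc2)[cH:3]1`. The step drawn here, read from left to right, is a 1,3-dipolar cycloaddition of an azide to an alkyne.

Let us read the left side slowly. The azide is a chain of three nitrogens, N7, N8 and N4, and N7 carries an ethyl group. N8 stands in the middle of the chain, bonded to both N7 and N4. The alkyne has its triple bond between C3 and C6. C3 is the terminal carbon and bears a hydrogen. C6 bears a methylene group, and that methylene links it to a furan ring, which is drawn alike on both sides.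

Now the right side. N7 is bonded to C3 and N4 is bonded to C6, so the five atoms close a triazole ring, with the ethyl group still on N7. Two bonds form, N7-C3 and N4-C6. In the new ring C3 stands between N7 and C6, and C6 carries the methylene group. N7-N8, N8-N4 and C3-C6 join the same atoms on both sides, and on the right they are ring bonds.

What stands open is the path between these two drawings, and we follow it from the left-hand end. For the energies along it, energies are given in electronic energy at B3LYP-D3(BJ)/def2-SVP in the gas phase and a barrier is counted from the complex of the two partners, unless something else is named. For the bonds, bond orders are Wiberg bond orders in the IAO basis.

We keep our eyes on N7 and C3, and on N4 and C6. Once 3% of the stretch of the path in which the bonds change lies behind, the electronic energy at B3LYP-D3(BJ)/def2-SVP in the gas phase has come to 12.6 kcal/mol above the complex of the two partners; N7-C3 measures 2.45 Å (bond order 0.08), N4-C6 measures 2.52 Å (0.07).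

Where does the transition state lie? The transition state comes at 29% of the stretch of the path in which the bonds change. And judged by the bonds themselves, is that early or late? Early or late is judged here by the bond orders: on average the two forming bonds have come 22% of their way at the transition state (early under 40%, late over 60%), which makes it early; the place on the way, in per cent of the stretch, is a second measure. How high does it stand? The calculation gives an 18.2 kcal/mol barrier in electronic energy above the complex of the two partners at B3LYP-D3(BJ)/def2-SVP in the gas phase. Right beside it we write a 22.4 kcal/mol barrier in electronic energy above the complex of the two partners at ωB97M-V/def2-TZVP//B3LYP-D3(BJ)/def2-SVP in the gas phase.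

Do N7-C3 and N4-C6 change together or one after the other? Along the path N7-C3 and N4-C6 change together.

Now N7 and C3 once more, and N4 and C6. Once 75% of the stretch of the path in which the bonds change lies behind, the electronic energy at B3LYP-D3(BJ)/def2-SVP in the gas phase has come to 21.7 kcal/mol below the complex of the two partners; N7-C3 measures 1.69 Å (bond order 0.92), N4-C6 measures 1.66 Å (0.96). The point at 75% of that stretch is not the path's end: its energy stands 50.6 kcal/mol above the minimum at the product end of the path. The step as drawn has a reaction energy that comes to -72.3 kcal/mol in electronic energy between the minima at the two ends of the path at B3LYP-D3(BJ)/def2-SVP in the gas phase.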